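The question is how high the barrier of `CCC(=O)C[N:3](C)C.[CH3:7][Br:6]>>CCC(=O)C[N+:3](C)(C)[CH3:7].[Br-:6]` lies and what its transition state looks like, judged from the structures and then from the calculation.

The forecaster could see no number of the calculation; it could see only the two structures, the bonds that change, the level and the medium. The drawn structures come next. N3 carries two methyl groups and a methylene group, and that methylene group is joined to a ketone carbonyl. C7 is a methyl carbon bonded to Br6. Two changes are drawn: N3-C7 forms and C7-Br6 breaks, and Br6 leaves as bromide.

As drawn, from left to right, this step is a Menshutkin reaction (an amine with an alkyl halide).

Partner A is `CCC(=O)C[N:3](C)C`, which bears N3, and partner B is `[CH3:7][Br:6]`, which bears Br6 and C7.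

The forecaster assumed one bimolecular substitution at C7. The forecaster reasoned that the carbonyl group would draw electron density from N3 through the methylene carbon. It expected N3 to be a somewhat weaker nucleophile, with no direct conjugation to the carbonyl group. The forecaster thought the two methyl groups and the alkyl chain on N3 would offer little obstruction. The forecaster judged the methyl carbon an easy target and bromide a good leaving group. The forecaster reasoned that the medium would favour the transition state over the neutral reactants. The forecaster concluded that these points would fix the barrier, and that the weakened nucleophile would push it slightly up. For the geometry the forecaster expected a roughly synchronous transition state. The forecaster pictured C7-Br6 stretched beyond its equilibrium length and N3-C7 partly formed. The forecaster reasoned that the products would be stable compared with the transition state and that the two bonds would share the work evenly; it concluded that the transition state would be central.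

Now the computed geometry, taken one quantity at a time. The path opens with C7-Br6 measuring 1.98 Å at the reactant end of the path and closes with N3-C7 measuring 1.51 Å at the product end of the path. Along the path the bonds change in one stage. The saddle point between those ends has an angle N3-C7-Br6 of 179° at the transition state.

For the forming bond, the optimised structure has N3-C7 measuring 2.23 Å at the transition state. The forecast of 2.10 Å for N3-C7 is 0.13 Å shorter than the calculated value and counts as a hit.

The breaking bond stands at C7-Br6 measuring 2.34 Å. The forecast of 2.45 Å for C7-Br6 is 0.11 Å longer than the calculated value and counts as a hit.

The answer can now turn from geometry to energy. Unless something else is named, an energy here is an electronic energy at ωB97M-V/def2-TZVP on geometries from B3LYP-D3(BJ)/ma-def2-SVP (with p functions on hydrogen) in a conductor-like polarizable continuum model of acetonitrile, and a barrier is counted from the separated molecules; the geometries were optimised in that medium too.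

What do the frontier orbitals of the two partners look like? The pair that faces each other across the new bond consists of the HOMO of partner A at -5.7 eV at B3LYP-D3(BJ)/ma-def2-SVP (with p functions on hydrogen) and the LUMO of partner B at -0.6 eV at B3LYP-D3(BJ)/ma-def2-SVP (with p functions on hydrogen). The gap from the HOMO of partner A to the LUMO of partner B at B3LYP-D3(BJ)/ma-def2-SVP (with p functions on hydrogen), 5.1 eV, is smaller than the gap from the HOMO of partner B to the LUMO of partner A at B3LYP-D3(BJ)/ma-def2-SVP (with p functions on hydrogen), 6.9 eV.

The cost of the saddle point can be split into parts. The electronic distortion energy of partner B at B3LYP-D3(BJ)/ma-def2-SVP (with p functions on hydrogen) in a conductor-like polarizable continuum model of acetonitrile, 15.0 kcal/mol, is larger than that of partner A, 2.1 kcal/mol. Against these two costs stands an electronic interaction energy of -10.7 kcal/mol between the two distorted partners at the transition state at B3LYP-D3(BJ)/ma-def2-SVP (with p functions on hydrogen) in a conductor-like polarizable continuum model of acetonitrile. The 2.1 kcal/mol of electronic energy to distort partner A, the 15.0 kcal/mol of electronic energy to distort partner B and the electronic interaction energy of -10.7 kcal/mol between them add up to the barrier of 6.4 kcal/mol in electronic energy above the separated molecules at B3LYP-D3(BJ)/ma-def2-SVP (with p functions on hydrogen) in a conductor-like polarizable continuum model of acetonitrile.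

With the energy from the triple-zeta basis on the same geometries, the step has a barrier in electronic energy above the separated molecules at ωB97M-V/def2-TZVP//B3LYP-D3(BJ)/ma-def2-SVP (with p functions on hydrogen) in a conductor-like polarizable continuum model of acetonitrile that comes to 12.0 kcal/mol. The blind forecast of 22.0 kcal/mol for the barrier in electronic energy above the separated molecules at ωB97M-V/def2-TZVP//B3LYP-D3(BJ)/ma-def2-SVP (with p functions on hydrogen) in a conductor-like polarizable continuum model of acetonitrile lies 10.0 kcal/mol over the calculated value.

Across the whole step the calculation has a reaction energy of -22.0 kcal/mol in electronic energy between the separate, relaxed molecules of the two sides at ωB97M-V/def2-TZVP//B3LYP-D3(BJ)/ma-def2-SVP (with p functions on hydrogen) in a conductor-like polarizable continuum model of acetonitrile.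

The last part of the question concerns the look of the transition state. By bond order is meant the Wiberg bond order in the IAO basis, by charge the IAO charge, at B3LYP-D3(BJ)/ma-def2-SVP (with p functions on hydrogen). The leaving bromine starts with a charge of -0.15 e on Br6 at the reactant end of the path and reaches a charge of -0.53 e on Br6 at the transition state. On the attacking side the path runs from a charge of -0.23 e on N3 at the reactant end of the path to a charge of -0.13 e on N3 at the transition state. The methyl carbon runs from a charge of -0.39 e on C7 at the reactant end of the path to a charge of -0.28 e on C7 at the transition state.

How far have the two bonds come at the saddle point? The optimised structure shows N3-C7 with a bond order of 0.30 and C7-Br6 with a bond order of 0.60. N3-C7 has made 31% of its change in bond order, and C7-Br6 has made 39% of its change in bond order. The two forming and breaking bonds have made 35% of their change in bond order on average. The blind forecast that the transition state would be central does not hold: this is an early transition state.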